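The bonds that have to be made and broken are named by the labels of the reaction as drawn: `C[C:1]1=[C:8](C)[CH2:7][C:3](=[O:4])[CH2:5]1>>C[C:1]([C:8](C)=[CH2:7])=[CH2:5].[C-:3]#[O+:4]`. As drawn, from left to right, this step is a cheletropic loss of carbon monoxide from a cyclic ketone to a diene. Two bonds break, C7-C3 and C5-C3, and no bond forms between atoms that are apart in the reactant. The reactant, `C[C:1]1=[C:8](C)[CH2:7][C:3](=[O:4])[CH2:5]1`, is a ring of five carbon atoms, and each of those atoms takes part in the change. C3 is the carbonyl carbon: it carries O4 by a double bond, bears no hydrogen, and has C5 and C7 as its two ring neighbours. C5 and C7 are methylene carbons with two hydrogens each. C5 is joined to C1, and C7 to C8. C1 and C8 are the two ring carbons of the carbon-carbon double bond, and each of them bears a methyl group; neither methyl group has a bond that changes. Read around the ring from C3, the connectivity is the same in both directions, so C5 and C7 stand in equivalent positions as drawn, and so do C1 and C8. With C7-C3 and C5-C3 broken, the ring is open, and C5, C1, C8 and C7 remain as a chain of four carbons. C1-C5 rises to a double bond, C7-C8 rises to a double bond, and C8-C1 drops to a single bond, which makes the chain the diene `[CH2:5]=[C:1](C)[C:8](=[CH2:7])C`, with methylene ends at C5 and C7. C3 departs with O4 as `[C-:3]#[O+:4]`: C3-O4 rises to a triple bond, and as drawn C3 carries a formal negative charge and O4 a formal positive one.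

Counted from the reactant at its lowest located minimum: electronic energies, gas phase, geometries from B3LYP-D3(BJ)/def2-SVP throughout. From M06-2X/def2-TZVP to ωB97M-V/def2-TZVP this step's barrier goes from 56.1 kcal/mol to 58.5 kcal/mol: by +2.4 kcal/mol. Among the 378 steps of its class computed alike the median move is +2.4 kcal/mol; between +2.0 kcal/mol and +2.7 kcal/mol lie eight of ten: this step lies inside that span. The barrier at M06-2X/def2-TZVP with the class's median added came within 0.4 kcal/mol of the barrier at ωB97M-V/def2-TZVP in eight of ten or more of these steps: allow for as much on a next step of the class. Held against this step: the sum, 58.5 kcal/mol, lies 0.0 kcal/mol from the barrier at ωB97M-V/def2-TZVP, 58.5 kcal/mol: inside the allowance.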